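Which bonds change in the step `CCC(=O)[N-:9][N+:8](C)=[CH2:6].CO[C:1]#[C:2]C>>CCC(=O)[N:9]1[N:8](C)[CH2:6][C:1](OC)=[C:2]1C`, and what does the calculation give for its barrier and for the correction to that barrier? As drawn, from left to right, this step is a 1,3-dipolar cycloaddition of an azomethine imine to an alkyne. In the azomethine imine, N9 carries a formal negative charge and a propanoyl group, its neighbour N8 carries a formal positive charge and a methyl group, and C6 is a methylene end joined to N8 by a double bond. In the alkyne, C1 bears a methoxy group, C2 bears a methyl group, and the two carbons share a triple bond. C6-C1 forms between the methylene end and the methoxy-bearing carbon, and N9-C2 forms between the acylated nitrogen and the methyl-bearing carbon. C6-N8 drops to a single bond, and C1-C2 drops to a double bond. The product has no formal charges, and its new five-membered ring contains N9, N8, C6, C1 and C2, with C1 and C2 as the ring's alkene carbons. In this class two molecules meet at the saddle point; level, geometries and harmonic frequencies: B3LYP-D3(BJ)/def2-SVP, gas phase; both barriers count from the separated molecules. The zero-point energy is the vibrational energy left at absolute zero; the saddle point's share less the starting point's is added to the electronic barrier. With zero-point energy the barrier of this step reads 10.5 kcal/mol, in electronic energy 9.3 kcal/mol: they differ by the correction, +1.2 kcal/mol. The median of the corrections over 392 counted steps of this class is +1.0 kcal/mol; between +0.7 kcal/mol and +1.4 kcal/mol lie four of five; the step told here lies inside that range. Adding 1.0 kcal/mol to the electronic barrier of each of these steps gave the one with zero-point energy to within 0.4 kcal/mol in at least four cases in five: the margin to keep. 9.3 kcal/mol plus 1.0 kcal/mol makes 10.3 kcal/mol; computed: 10.5 kcal/mol; the gap, 0.2 kcal/mol, lies inside the margin.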